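I begin with the two molecules the forecaster saw, written as one line: `C[N-:8][N+:7]#[C:9]C(F)(F)F.CCC(=O)/[CH:3]=[CH:6]/C>>CCC(=O)[C@H:3]1[N:8](C)[N:7]=[C:9](C(F)(F)F)[C@@H:6]1C`. To the forecaster, the trifluoromethyl group on C9 would pull electron density out of the dipole. As drawn, from left to right, this step is a 1,3-dipolar cycloaddition of a nitrile imine to an alkene. Partner A is `C[N-:8][N+:7]#[C:9]C(F)(F)F`, which bears N7, N8 and C9, and partner B is `C/[CH:6]=[CH:3]/C(=O)CC`, which bears C3 and C6.

I read the drawing myself now. N7 sits between N8 and C9. C9 carries the trifluoromethyl group. N8 carries a methyl group. C3 carries the carbonyl group. C6 carries a methyl group. Two pairs of atoms must meet: C9 with C6, and N8 with C3. Two bonds form, C9-C6 and N8-C3. C6-C3 drops to a single bond, and C9-N7 drops from a triple to a double bond. The product ring holds five atoms, and the carbonyl group stays outside it, on C3.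

Back to the forecast. The forecaster reasoned that this trifluoromethyl group would make partner A a poorer donor. It reasoned that the carbonyl group would make partner B electron-poor. The forecaster argued that two electron-poor partners would react sluggishly. The forecaster judged that the methyl group on C6 would add resistance as C9 approached. It concluded that the barrier would be raised on both counts.

Next come the lengths. The forecaster thought that C9 would stay the more nucleophilic end of the dipole. It thought that C6 should be the most electrophilic carbon of the alkene. It concluded that C9-C6 would be the more advanced bond and that N8-C3 would trail it. It expected the shorter distance at C9-C6.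

Then the shape. The forecaster reasoned that the ring closure would release considerable energy. It expected both forming bonds to stay long at the transition state. It concluded that the transition state would be early.

Now I open the calculation and take one question at a time. Here the level is ωB97M-V/def2-TZVP//B3LYP-D3(BJ)/def2-SVP in the gas phase, energies are told in electronic energy and a barrier is measured from the separated molecules, save where something else is named. How high is the climb? Level after level on the same structures (the saddle point and the minima on both sides, from B3LYP-D3(BJ)/def2-SVP), the barrier in electronic energy above the separated molecules in the gas phase reads 7.8 kcal/mol at B3LYP/6-31G(d), 3.0 kcal/mol at M06-2X/6-311+G(d,p) and 4.1 kcal/mol at ωB97M-V/def2-TZVP. The blind forecast of 17.0 kcal/mol for the barrier in electronic energy above the separated molecules at ωB97M-V/def2-TZVP//B3LYP-D3(BJ)/def2-SVP in the gas phase came out 12.9 kcal/mol too high.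

I commit to that height and move on. Where does the path end? The step closes with a reaction energy of -72.0 kcal/mol in electronic energy between the separate, relaxed molecules of the two sides at ωB97M-V/def2-TZVP//B3LYP-D3(BJ)/def2-SVP in the gas phase.

What does the change of shape cost? The electronic distortion energy of partner A at B3LYP-D3(BJ)/def2-SVP in the gas phase, 10.3 kcal/mol, is larger than that of partner B, 4.5 kcal/mol. Against that cost I set an electronic interaction energy of -16.3 kcal/mol between the two distorted partners at the transition state at B3LYP-D3(BJ)/def2-SVP in the gas phase. Now the orbitals. Between the partners I find a gap of 5.5 eV from the HOMO of partner A to the LUMO of partner B at B3LYP-D3(BJ)/def2-SVP and a gap of 5.3 eV from the HOMO of partner B to the LUMO of partner A at B3LYP-D3(BJ)/def2-SVP.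

Now the geometry. I locate the saddle point and check it. It has a single imaginary frequency of 274i cm-1. Along the path the bonds change in one stage. The reacting atoms form a ring of five atoms there. The carbonyl group is s-trans, with its oxygen on the side of its bond to C3 away from the double bond C6-C3. What moves in the imaginary mode? Of the stretching of the two forming bonds in the imaginary mode, C9-C6 makes up 65%.

I take C9-C6 on its own. The optimised structure has C9-C6 measuring 2.31 Å at the transition state. The forecast of 2.25 Å for C9-C6 came out 0.06 Å too short, which counts as a hit.

Now N8-C3. The same structure has N8-C3 measuring 2.51 Å. The forecast of 2.50 Å for N8-C3 came out 0.01 Å too short, which counts as a hit.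

For scale, I set beside these C9-C6 measuring 1.52 Å at the product end of the path and N8-C3 measuring 1.47 Å.

I want a second gauge for the bonds. The charges are IAO charges and the bond orders are of Wiberg's kind, in the IAO basis, at B3LYP-D3(BJ)/def2-SVP. The new bonds show a C9-C6 bond order of 0.25 at the transition state and an N8-C3 bond order of 0.15. The bonds inside the partners stand at a C6-C3 bond order of 1.62, a C9-N7 bond order of 1.99 and an N8-N7 bond order of 1.56.

How far have the new bonds come? C9-C6 has covered 24% of the way to its product bond order. N8-C3 has covered 15% of the way to its product bond order. On average the two forming bonds stand at 20% of their change in bond order. The blind forecast that the transition state would be early holds: this is an early transition state.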